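Question: how does the barrier of the ring closure `C[C:1](C)=[C:7](O)C[N:9]=[C:8]=O>>C[C:1]1(C)[C:8](=O)[N:9]2C[C:7]21O` move when the same saddle point is evaluated at other levels of theory?

Answer. Start from the reactant `C[C:1](C)=[C:7](O)C[N:9]=[C:8]=O`. C1 bears two methyl groups and is joined to C7 by a double bond. C7 bears a hydroxyl group and a methylene group, and that methylene group is bonded to N9 of the isocyanate group. N9 is doubly bonded to C8, and C8 carries the terminal oxygen atom. In the product `C[C:1]1(C)[C:8](=O)[N:9]2C[C:7]21O` two new bonds appear: C1-C8 forms and C7-N9 forms. The bond C7-C1 drops to a single bond, and N9-C8 drops to a single bond as well, while C8 keeps its carbonyl oxygen atom. The four reacting atoms C1, C7, N9 and C8 make up a ring of four atoms at the saddle point. In the product as drawn, C7 and N9 are shared by two rings, one of four atoms and one of three atoms that contains the methylene carbon.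

The saddle point and the minima on both sides of it were optimised at B3LYP-D3(BJ)/def2-SVP, and every other level is a single point on those geometries. Two things are open. How high is the barrier at each level? By how much does each of the other levels move it against the geometry's own level?

As a convention, energies are given in electronic energy at B3LYP-D3(BJ)/def2-SVP in the gas phase, unless something else is named, and a barrier is counted from the minimum at the reactant end of the path. For the barriers, the calculation gives the following: on the geometries optimised at B3LYP-D3(BJ)/def2-SVP, the saddle point's and those of the minima on both sides, the barrier in electronic energy above the minimum at the reactant end of the path in the gas phase comes to 41.2 kcal/mol at B3LYP-D3(BJ)/def2-SVP, 43.6 kcal/mol at B3LYP/def2-SVP, 43.1 kcal/mol at M06-2X/def2-TZVP and 39.0 kcal/mol at ωB97M-V/def2-TZVP.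

The energy change between the two minima is taken next, in the same order of levels. At the geometry's own level the calculation gives a reaction energy in electronic energy between the minima at the two ends of the path at B3LYP-D3(BJ)/def2-SVP in the gas phase that comes to 34.3 kcal/mol. The next level gives a reaction energy in electronic energy between the minima at the two ends of the path at B3LYP/def2-SVP//B3LYP-D3(BJ)/def2-SVP in the gas phase that comes to 35.9 kcal/mol. Then comes a reaction energy in electronic energy between the minima at the two ends of the path at M06-2X/def2-TZVP//B3LYP-D3(BJ)/def2-SVP in the gas phase that comes to 28.3 kcal/mol. The fourth level gives a reaction energy in electronic energy between the minima at the two ends of the path at ωB97M-V/def2-TZVP//B3LYP-D3(BJ)/def2-SVP in the gas phase that comes to 26.1 kcal/mol.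

Now the shifts of the barrier, again level by level. According to the calculation, in electronic energy in the gas phase, the change from B3LYP-D3(BJ)/def2-SVP to B3LYP/def2-SVP//B3LYP-D3(BJ)/def2-SVP raises the barrier, counted from the minimum at the reactant end of the path, by 2.4 kcal/mol. For the next level, in electronic energy in the gas phase, the change from B3LYP-D3(BJ)/def2-SVP to M06-2X/def2-TZVP//B3LYP-D3(BJ)/def2-SVP raises the barrier, counted from the minimum at the reactant end of the path, by 1.9 kcal/mol. For the remaining level, in electronic energy in the gas phase, the change from B3LYP-D3(BJ)/def2-SVP to ωB97M-V/def2-TZVP//B3LYP-D3(BJ)/def2-SVP lowers the barrier, counted from the minimum at the reactant end of the path, by 2.1 kcal/mol.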